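Note to self, start with what hangs on the reacting atoms in `COC(=O)[C:6]#[N+:4][N-:7]C.C1COC([C:9]#[N:3])O1>>COC(=O)[c:6]1[n:4][n:7](C)[c:9](C2OCCO2)[n:3]1`: the ester group sits on C6, a methyl group sits on N7, and C9 carries a dioxolane ring, bonded through the ring carbon that stands between the two oxygens. As drawn, from left to right, this step is a 1,3-dipolar cycloaddition of a nitrile imine to a cyano group. The nitrile imine `C[N-:7][N+:4]#[C:6]C(=O)OC` offers the chain C6, N4, N7: C6 and N4 share a triple bond, N4 has the formal plus charge, N7 has the formal minus charge, and N4-N7 links those two charged atoms. The cyano partner `[N:3]#[C:9]C1OCCO1` brings C9 and N3, joined by a triple bond, and N3 has no substituent at all. Two bonds form. C6-N3 is a new bond between the ester-bearing carbon and the bare nitrogen, and N7-C9 is a new bond between the methylated nitrogen and the carbon with the dioxolane ring. At the saddle point the reacting atoms form a ring of five atoms: C6, N4, N7, C9 and N3. The product `COC(=O)[c:6]1[n:3][c:9](C2OCCO2)[n:7](C)[n:4]1` is a neutral triazole, in which C6 stands between N3 and N4 and C9 stands between N3 and N7. Written with alternating bonds, that triazole has C6-N4 and N3-C9 as double bonds, and each of these two is a triple bond on the left of the arrow. Barriers are heights above the separated molecules; all barriers rest on electronic energies from B3LYP-D3(BJ)/def2-SVP; nothing was optimised in a solvent model: the gas-phase geometries are kept, and the energy in such a model is computed on them as they are. This step has a barrier of 2.5 kcal/mol in the gas phase and one of 4.0 kcal/mol in a conductor-like polarizable continuum model of toluene, and the shift is +1.5 kcal/mol. Looking at all 48 counted steps of this class, a median shift of +2.1 kcal/mol is found, and a span of +1.2 kcal/mol to +2.6 kcal/mol for eight of ten; this step belongs to those counted and lies within that span. With a further step of the class in view, add 2.1 kcal/mol to the value in the gas phase, and the result estimates that step's barrier in the conductor-like model of toluene; that estimate has a margin of 0.9 kcal/mol (so far does the span reach from its median); the margin speaks of the shift alone and leaves open whether the continuum model is right. With this step's own numbers the rule reads 2.5 kcal/mol plus 2.1 kcal/mol, or 4.6 kcal/mol; in the conductor-like model of toluene the calculation finds 4.0 kcal/mol; the two lie 0.6 kcal/mol apart, inside the margin; the barrier in the gas phase, left as it is, lies 1.5 kcal/mol from the value computed in the conductor-like model of toluene.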